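The bonds to be made and broken run between the labelled atoms of this reaction: `OC[C:7](=[O:5])[CH:1](O)[O:2]O>>OC[C:7]1([O:2]O)[O:5][CH:1]1O`. The class of this step gathers steps that start from one molecule, drawn from two public data sets and recomputed at one level, in each of which, as here, two carbon-oxygen bonds form, a carbon-oxygen bond breaks and a carbon-oxygen double bond becomes a single bond. For the class it counts which bonds change and which of them share an atom, nothing else in the molecule; no member has more than 10 non-hydrogen atoms.

Take those bonds by label. C7-O2 and C1-O5 have to form, C1-O2 has to break, and the C7-O5 double bond drops to a single bond. The starting material is a chain of three carbons with a ketone in the middle: C7 carries the double-bonded O5 and stands between a hydroxymethyl group and C1. C1 is the end carbon of the chain, and it bears one hydrogen, a hydroxyl group and a hydroperoxy group. O2 is the inner oxygen of that hydroperoxy group, bonded to C1 and to the outer oxygen, which carries the hydrogen. At the saddle point, the reacting atoms C1, O2, C7 and O5 form a ring of four atoms. The product is an epoxide, with C7, O5 and C1 in a new ring of three atoms. C7 now bears the hydroperoxy group through O2, along with the hydroxymethyl group, and C1 bears the hydroxyl group and the hydrogen.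

In this class one molecule passes through the saddle point; level, geometries and harmonic frequencies: B3LYP-D3(BJ)/def2-SVP, gas phase; both barriers count from the minimum at the reactant end of the path. The energy that vibrations keep at absolute zero, the zero-point energy, differs between starting point and saddle point: that difference is added to the electronic barrier. This step's barrier is 52.0 kcal/mol in electronic energy and 50.3 kcal/mol with zero-point energy: a correction of -1.7 kcal/mol. 65 steps counted for the class: a median correction of -1.8 kcal/mol, four in five between -3.2 kcal/mol and -1.1 kcal/mol; this step's correction lies inside that range. For a further step of the class: its electronic barrier less 1.8 kcal/mol, margin 1.4 kcal/mol: enough in at least four of five counted steps. Applied here the rule yields 50.2 kcal/mol, the calculation 50.3 kcal/mol; that leaves 0.1 kcal/mol, which is inside the margin.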